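Reading the reactant as drawn, `CC(C)O[CH2:4][C:6](=O)[CH:1]=[N+:7]=[N-:8]`: C6 is a ketone carbon, doubly bonded to its oxygen, with a carbon neighbour on either side. On one side stands C1, which carries one hydrogen and the diazo group. In that group N7 is bonded to C1 and N8 is the terminal nitrogen, with a formal positive charge on N7 and a formal negative charge on N8. On the other side stands C4, a methylene carbon with two hydrogens. Its remaining substituent is an isopropoxy group, attached through the ether oxygen. The isopropyl carbon on that oxygen bears two methyl groups. No ring anywhere, and the molecule is neutral overall.

Now the whole change, labels on: `CC(C)O[CH2:4][C:6](=O)[CH:1]=[N+:7]=[N-:8]>>CC(C)O[CH2:4][CH:1]=[C:6]=O.[N:7]#[N:8]`. Worth keeping straight what happens at each atom. C4 moves from C6 over to C1: C4-C6 breaks and C4-C1 forms. In the same step C1-N7 breaks, and the diazo group leaves as dinitrogen, `[N:7]#[N:8]`, where N7-N8 rises to a triple bond. C6-C1 rises to a double bond.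

The organic product is the ketene `CC(C)O[CH2:4][CH:1]=[C:6]=O`. Tracking the groups into it: C6 keeps its oxygen and bears no hydrogen or other substituent, which makes it the ketene carbon. C1 keeps its one hydrogen and now carries the methylene carbon C4. C4 keeps both of its hydrogens, and the isopropoxy group comes through untouched, still on C4. So the ether oxygen now sits on the carbon attached to the alkene end of the ketene.

This reaction's class has a card, which rests on 56 reactions of our own computing; each is, as drawn, a Wolff rearrangement, and has a path that joins its two ends; all of them start from a diazoketone in which a primary carbon shifts (Wolff). The level is ωB97M-V/def2-TZVP//B3LYP-D3(BJ)/def2-SVP in the gas phase, the energies are electronic, and a barrier counts from the minimum at the reactant end of the path. Eight of ten barriers of the card lie between 33.0 kcal/mol and 36.1 kcal/mol; the median is 34.0 kcal/mol. How far such an estimate carries, the members show: left out in turn and given the median of the others, they are missed by 1.0 kcal/mol on the mean; for 88% of them the estimate lies within two kcal/mol. Left out in its turn, this reaction is given 34.0 kcal/mol. Its calculated barrier is 36.5 kcal/mol. Against the card's middle eight tenths this barrier lies over the span's upper end. The estimate came out 2.5 kcal/mol too low, a miss larger than the card's mean error of 1.0 kcal/mol. At the saddle point, C4-C1 measures 2.20 Å to 2.24 Å in eight of ten of the card's reactions, 2.22 Å by the card's estimate and 2.28 Å in the calculation; C4-C6 measures 1.59 Å to 1.64 Å in eight of ten of the card's reactions, 1.60 Å by the card's estimate and 1.65 Å in the calculation; C1-N7 measures 2.11 Å to 2.23 Å in eight of ten of the card's reactions, 2.19 Å by the card's estimate and 2.03 Å in the calculation. Judged by how far the bond changes have come, the transition state is early.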